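`CC(=O)[N-:1]/[N+:8](C)=[N:2]/C.C1CC1[CH:5]=[CH2:9]>>CC(=O)[N:1]1[N:8](C)[N:2](C)[C@@H:5](C2CC2)[CH2:9]1`

`C/[N:2]=[N+:8](\C)[N-:1]C(=O)C(F)(F)F.C1CC1[CH:5]=[CH2:9]>>C[N:2]1[N:8](C)[N:1](C(=O)C(F)(F)F)[CH2:9][C@H:5]1C1CC1`

One class holds both reactions shown: taken from left to right as drawn, either one is a 1,3-dipolar cycloaddition of an azimine to an alkene.

Same in the acetyl member and the trifluoroacetyl member: the alkene, with a cyclopropyl group on C5 and C9 as its methylene end, and the azimine chain N1-N8-N2, with one methyl group on N8 and another on N2. In each reaction the left-hand side is two separate molecules, the azimine and the alkene. The azimine is drawn with a double bond between N2 and N8, a formal positive charge on N8 and a formal negative charge on N1. The alkene has its double bond between C5 and C9. The right-hand side is one neutral molecule holding a saturated five-membered ring of three nitrogens and two carbons. New on the right: N2-C5 and N1-C9, the two bonds that form. N2-N8 drops to a single bond, and C5-C9 drops to a single bond. The formal charges on N1 and N8 are gone. The one changed group is the one on N1: acetyl in the acetyl member, trifluoroacetyl in the trifluoroacetyl member. On both sides it is bonded to N1 through its carbonyl carbon, and N1 is one of the atoms whose bonds change. The actual swap, three hydrogens for three fluorines, lies further off, on the carbon attached to that carbonyl carbon, two bonds from N1.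

Neither the kind of energy nor the medium changes: each number is an electronic reaction energy in the gas phase; for both members the reaction energy is taken between the separate, relaxed molecules of the two sides, right-hand side less left-hand side; reaction energies are ranked with their signs, the more negative being the lower, and not ranked at 1.0 kcal/mol or less apart; at neither level is a structure relaxed again: reactants and products stand as optimised at B3LYP-D3(BJ)/def2-SVP. Taken at B3LYP-D3(BJ)/def2-SVP, the reaction energy is -46.8 kcal/mol in the acetyl member's case and -42.8 kcal/mol in the trifluoroacetyl member's; the acetyl member's reaction energy is the lower of the two, by 4.0 kcal/mol. At ωB97M-V/def2-TZVP the acetyl member shows a reaction energy of -48.6 kcal/mol, the trifluoroacetyl member one of -44.4 kcal/mol; the difference comes to 4.2 kcal/mol, and the lower value belongs to the acetyl member. The difference, the trifluoroacetyl member's reaction energy less the acetyl member's, is itself a reaction energy: that of a formal exchange, the trifluoroacetyl member's reaction run forwards and the acetyl member's run backwards. Putting ωB97M-V/def2-TZVP in place of B3LYP-D3(BJ)/def2-SVP shifts the acetyl member's reaction energy by -1.8 kcal/mol and the trifluoroacetyl member's by -1.6 kcal/mol: the difference goes from +4.0 kcal/mol to +4.2 kcal/mol, a change of 0.2 kcal/mol. For this class the count runs over 289 pairs, which draw on 214 reactions: the median shift of a reaction energy is 1.4 kcal/mol in size, the median change of a difference 0.8 kcal/mol; eight in ten differences change by 1.4 kcal/mol or less; ranking is possible at B3LYP-D3(BJ)/def2-SVP for 224 pairs: at ωB97M-V/def2-TZVP the ranking comes out the same in 203, opposite in none, too close to call in 21; this pair is part of that count. In the case of one more pair from this class, no correction is applied: the difference at B3LYP-D3(BJ)/def2-SVP is taken over at ωB97M-V/def2-TZVP, and eight times out of ten that misses by 1.4 kcal/mol or less; in 203 of the 224 ranked pairs the lower member stays the same; single reaction energies are shifted more, but less than twice as much: 1.4 kcal/mol against 0.8 kcal/mol in the median; the counts compare one setting with the other and give no verdict on either level. Carried over unchanged, this pair's difference would be off by 0.2 kcal/mol, within the 1.4 kcal/mol allowed; at B3LYP-D3(BJ)/def2-SVP as at ωB97M-V/def2-TZVP, the lower reaction energy belongs to the acetyl member.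

How often such an estimate holds was counted on some computed cases of the class; for further cases it may hold less often.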